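Let us put up what the forecaster saw first: `CC(C)(C)/[CH:6]=[CH:1]/[N+](=O)[O-].C[C:4](=[O:5])[O:3][OH:7]>>CC(C)(C)[C@@H:6]1[C@@H:1]([N+](=O)[O-])[O:7]1.C[C:4]([OH:5])=[O:3]`.

As drawn, from left to right, this step is an epoxidation of an alkene by a peracid (the Prilezhaev reaction).

For the names on the board, partner A is `CC(C)(C)/[CH:6]=[CH:1]/[N+](=O)[O-]`, which bears C1 and C6, and partner B is `C[C:4](=[O:5])[O:3][OH:7]`, which bears H7, O3, C4, O5 and O7.

We read the drawing slowly. C6-O7 forms and C1-O7 forms, so O7 ends up bound to both alkene carbons, and C6-C1 drops to a single bond. O7-O3 breaks. O7-H7 breaks and H7-O5 forms, so H7 goes over to O5. On the peracid side, C4-O5 drops to a single bond while O3-C4 rises to a double bond. The nitro group stands on C1 and the tert-butyl group on C6.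

The first thing the forecaster thought was that O7 would arrive as an electrophile, reaching C1 and C6 at once. The forecaster reasoned that the nitro group on C1 would pull electron density out of the double bond and would raise the barrier. It judged that the alkyl group on C6 would offset part of that rise. The forecaster expected O7-O3 to be stretched well past its normal single-bond length. It expected the hydrogen shift to lag, with H7 still mostly on O7 and H7-O5 a close contact short of a bond. The forecaster reasoned that the electron-poor alkene would pull the bond changes later and that the hydrogen shift would hold them back, so it concluded that the transition state would be central overall.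

Now we turn to the calculation and go through the structure one bond at a time. The optimised saddle point has a single imaginary frequency of 510i cm-1.

We begin with the peroxide link, where the path runs from an O7-O3 distance of 1.43 Å at the reactant end of the path to an O7-O3 distance of 1.82 Å at the transition state. The forecast of 1.90 Å for O7-O3 came out 0.08 Å too long, which counts as a hit.

The migrating hydrogen comes next, with an O7-H7 distance of 0.99 Å at the reactant end of the path and an O7-H7 distance of 1.03 Å at the transition state. On the receiving oxygen the saddle point shows an H7-O5 distance of 1.57 Å. The forecast of 1.50 Å for H7-O5 came out 0.07 Å too short, which counts as a hit.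

Over on the alkene, C6-O7 at the transition state, 1.86 Å, is shorter than C1-O7, 2.15 Å. The product end of the path has a C6-O7 distance of 1.44 Å at the product end of the path and a C1-O7 distance of 1.38 Å.

Lengths alone leave us comparing unlike bonds, so we bring in bond orders and charges, and the charges are IAO charges and the bond orders are of Wiberg's kind, in the IAO basis, at B3LYP-D3(BJ)/def2-SVP. At the saddle point, the bond order of C1-O7 at the transition state, 0.29, is smaller than that of C6-O7, 0.43, and the bond order of O7-H7 at the transition state, 0.67, is larger than that of O7-O3, 0.52.

How far has each bond come? C6-O7 stands at 47% of its change in bond order at the transition state, O7-O3 stands at 46% of its change in bond order, and C1-O7 stands at 29% of its change in bond order. On the hydrogen, H7-O5 stands at 24% of its change in bond order, and O7-H7 stands at 12% of its change in bond order. The several forming and breaking bonds have made 32% of their change in bond order on average. The blind forecast that the transition state would be central does not hold: the saddle point is early.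

As for the sequence, along the path the bonds change in one stage, and along the path C6-O7 changes before C1-O7. Along the path C6-O7 and O7-O3 change together.

What about charge between the two molecules? Partner A has given up 0.22 e of charge at the transition state, and partner B has taken up 0.22 e of charge at the transition state. Among the frontier orbitals, the gap from the HOMO of partner B to the LUMO of partner A at B3LYP-D3(BJ)/def2-SVP, 5.4 eV, is smaller than the gap from the HOMO of partner A to the LUMO of partner B at B3LYP-D3(BJ)/def2-SVP, 7.5 eV.

That leaves the energy, and we fix the convention on the board. Unless something else is named, barriers are counted from the separated molecules and given in enthalpy, in the gas phase, at ωB97M-V/def2-TZVP//B3LYP-D3(BJ)/def2-SVP.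

For the overall step the calculation has a -49.2 kcal/mol reaction energy at ωB97M-V/def2-TZVP//B3LYP-D3(BJ)/def2-SVP in the gas phase, in enthalpy, between the separate, relaxed molecules of the two sides.

What does reaching the saddle point cost each partner? The electronic distortion energy of partner A at B3LYP-D3(BJ)/def2-SVP in the gas phase, 4.3 kcal/mol, is smaller than that of partner B, 25.8 kcal/mol. Against that stands an electronic interaction energy of -14.8 kcal/mol between the two distorted partners at the transition state at B3LYP-D3(BJ)/def2-SVP in the gas phase. The 4.3 kcal/mol of electronic energy to distort partner A, the 25.8 kcal/mol of electronic energy to distort partner B and the electronic interaction energy of -14.8 kcal/mol between them add up to the barrier of 15.3 kcal/mol in electronic energy above the separated molecules at B3LYP-D3(BJ)/def2-SVP in the gas phase.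

The climb from the separated molecules comes out as a 28.2 kcal/mol barrier at ωB97M-V/def2-TZVP//B3LYP-D3(BJ)/def2-SVP in the gas phase, in enthalpy, above the separated molecules. The blind forecast of 22.0 kcal/mol for the barrier in enthalpy above the separated molecules at ωB97M-V/def2-TZVP//B3LYP-D3(BJ)/def2-SVP in the gas phase came out 6.2 kcal/mol too low.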